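Which bonds change in `CCC/[N:6]=[CH:8]/[C:5](C(=O)OC)=[N+:7]=[N-:2]>>CCC[n:6]1[cH:8][c:5](C(=O)OC)[n:7][n:2]1`, and what barrier does this step have?

As drawn, from left to right, this step is a ring closure of an alpha-diazoimine to a 1,2,3-triazole.

One bond has to be made, N6-N2, and no bond has to be broken outright. Both ends of that new bond lie in the same chain, so the step takes one molecule to one molecule. In the reactant, N6 carries the propyl group and is double-bonded to C8, which bears one hydrogen and is joined by a single bond to C5. C5 carries the methyl ester group and is double-bonded to N7, and N7 is double-bonded to the end nitrogen N2. As drawn, N7 bears a formal plus charge and N2 a formal minus charge. The new bond N6-N2 joins the imine nitrogen to that end nitrogen and closes a five-membered ring of N6, C8, C5, N7 and N2. The product carries no formal charges. With the ring drawn in localised bonds, N6-C8 and C5-N7 each drop to a single bond and C8-C5 rises to a double bond.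

One level serves throughout, B3LYP-D3(BJ)/def2-SVP, and the energies are electronic; the geometries are those optimised in the gas phase, and a solvent model enters by single-point energies on them; a barrier is counted from the reactant at its lowest located minimum. For this step a barrier of 6.8 kcal/mol in a conductor-like polarizable continuum model of acetonitrile stands beside one of 6.2 kcal/mol in the SMD (solvation model based on density) continuum model of acetonitrile, a shift of -0.6 kcal/mol with the change of model. With 92 steps of this class counted, the median shift of the barrier is -0.6 kcal/mol; eight of ten lie between -0.7 kcal/mol and -0.4 kcal/mol; this step belongs to those counted and lies within that span. Where a further step of this class comes in, to get the barrier in the SMD model of acetonitrile, take 0.6 kcal/mol off the one in the conductor-like model of acetonitrile, plus or minus 0.2 kcal/mol, the farthest that the span runs from its median; the margin speaks of the shift alone and leaves open whether either model is right. For the step at hand, 6.8 kcal/mol less 0.6 kcal/mol gives 6.2 kcal/mol, the very value computed in the SMD model of acetonitrile, to the tenth; without the 0.6 kcal/mol of the rule the gap is 0.6 kcal/mol.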